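`C[C:9]#[N+:7][O-:6].C/[CH:1]=[CH:8]\Cl`

A methyl group sits on C9, the carbon end of the three-atom chain C9, N7, O6 in `C[C:9]#[N+:7][O-:6]`, and this methyl group is the only substituent on the chain. The molecule is acetonitrile oxide: C9 is joined to N7 by a triple bond, N7 carries a formal positive charge, and the terminal atom O6 carries a formal negative charge. In the other reactant, `C/[CH:1]=[CH:8]\Cl`, a double bond joins C1 and C8. C1 bears a methyl group and one hydrogen, while C8 bears a chlorine atom and one hydrogen. The methyl group and the chlorine atom are drawn on the same side of the double bond.

Two bonds form between the reactants. C9-C1 forms between the substituted carbon of the chain and the methyl-bearing alkene carbon, and O6-C8 forms between the terminal oxygen and the chlorine-bearing alkene carbon. In the same step, C9-N7 drops to a double bond and C1-C8 drops to a single bond. At the transition state, the reacting atoms C9, N7, O6, C8 and C1 form a ring of five atoms.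

The product, `C[C:9]1=[N:7][O:6][C@H:8](Cl)[C@@H:1]1C`, is a neutral five-membered ring that contains one oxygen and one nitrogen as neighbours. Going round the ring, the atoms run C9, N7, O6, C8, C1 and back to C9. C9 carries the methyl group from the chain and no hydrogen. C8, bonded to O6, holds the chlorine atom and one hydrogen. C1, which lies between C8 and C9, holds the methyl group from the alkene and one hydrogen. The two methyl groups therefore stand on adjacent ring carbons, and C8 and C1 are both drawn as stereocentres.

For this reaction's class there is a card, counted over 43 reactions that we computed ourselves; as drawn, each is a 1,3-dipolar cycloaddition of a nitrile oxide to an alkene, and each has a path that joins its two ends; all of them pair a nitrile oxide with a (Z)-1,2-disubstituted alkene, and vary in the group on the nitrile oxide's carbon and in the (Z) group across the double bond from the methyl group. The level is ωB97M-V/def2-TZVP//B3LYP-D3(BJ)/def2-SVP in the gas phase, the energies are electronic, and a barrier counts from the separated molecules. The card's median barrier is 10.3 kcal/mol, and eight of ten of its barriers lie between 7.0 kcal/mol and 14.9 kcal/mol. With each member left out in turn, the median of the others misses its barrier by 2.7 kcal/mol on the mean and comes within two kcal/mol for 37% of them. The card's estimate for this reaction, made without it, comes to 10.2 kcal/mol. Its calculated barrier is 17.2 kcal/mol. Against the card's middle eight tenths this barrier lies over the span's upper end. At 7.0 kcal/mol too low, the estimate's miss is larger than the card's mean error of 2.7 kcal/mol. At the saddle point, C9-C1: between 2.18 Å and 2.34 Å in eight of ten of the card's reactions, 2.25 Å by the card's estimate, 2.17 Å in the calculation; O6-C8: between 2.32 Å and 2.65 Å in eight of ten of the card's reactions, 2.48 Å by the card's estimate, 2.35 Å in the calculation. Judged by how far the bond changes have come, the transition state is early.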